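I start with the drawing, reading what sits on and next to the reacting atoms: `F[C:6][F:8].COC(=O)OC(C)(C)[C:7]#[CH:9]>>COC(=O)OC(C)(C)[C:7]1=[CH:9][C@@:6]1(F)[F:8]`. On the left stands `F[C:6][F:8]`, difluorocarbene, a single carbon, C6, that carries two fluorines, one of them labelled F8, and no other group. Beside it stands `[CH:9]#[C:7]C(C)(C)OC(=O)OC`, a terminal alkyne. Its end carbon, C9, bears one hydrogen. The inner alkyne carbon, C7, bears a quaternary carbon, and that carbon holds two methyl groups and the oxygen of a methyl carbonate. On the right stands the product, `COC(=O)OC(C)(C)C1=CC1(F)F`. As drawn, from left to right, this step is an addition of a singlet carbene to an alkyne (a cyclopropene forms).

The account of the bonds is short for a synthetic chemist. Two new bonds appear, and both of them end on C6. C6-C9 forms, a new bond from the carbene carbon to the alkyne carbon that carries the hydrogen. C6-C7 forms, a new bond from the carbene carbon to the alkyne carbon that carries the side chain. C9-C7 drops from a triple bond to a double bond, and those two carbons stay joined. No bond is drawn as breaking.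

Everything else on the drawing comes through as it was. The carbonate group, the two methyl groups and the quaternary carbon stand on C7 in the product, just as they stood on C7 in the alkyne. The hydrogen stays on C9. Both fluorines stay on C6, which becomes a ring carbon with two fluorines on it and with C7 and C9 as its neighbours.

Three carbons make up the ring of the product. It is a three-membered ring with one double bond in it. So one reacting carbon in the product is fully substituted by fluorine, one carries a hydrogen, and one carries the side chain with its carbonate.

Counted from the complex of the two partners, the energies are electronic, at B3LYP-D3(BJ)/def2-SVP in the gas phase; how far a bond has come is measured by the share made of its change in Wiberg bond order from end to end of the path. 8.6 kcal/mol up to the saddle point, -54.1 kcal/mol from end to end of the path. The saddle point in numbers: C6-C9 2.57 Å (bond order 0.34) and C6-C7 1.96 Å (bond order 0.41). At the saddle point the two forming bonds have come 36% of their way on the mean; its class, 141 steps computed alike, has a median of 26%, with eight of ten from 19% to 36%: this step lies at the upper edge of that span, within a point of its end. These steps split at their median reaction energy, -64.2 kcal/mol: the more downhill half has its saddle points at a median of 25%, the other half at 31%: in this class the bonds have come less far at the saddle points of the more downhill steps; this step is of the less downhill half. Its class beside two others computed alike, in the order of their median reaction energies; each gives that median and the median of how far the bonds have come at the saddle points: this step's own class, 141 steps: -64.2 kcal/mol, 26%; 195 steps of the kind a rearrangement of an isocyanide to a nitrile: -19.3 kcal/mol, 61%; 143 steps of the kind a 1,3-shift of a silyl group from carbon to oxygen: -8.2 kcal/mol, 54%. In this step's class the bonds have come within 10 points of the class's median in eight of ten or more of the steps: so much to allow for on a next step of the class; less far the more downhill that next step is.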